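What has to happen to the bonds in `C/[N:9]=[CH:3]\C.C[N:1](C)[C:7]#N>>C[N:9]([C:7]#N)[C@H:3](C)[N:1](C)C`, and what can be said about the barrier of this step?

Two bonds have to be made, N1-C3 and C7-N9, and one has to be broken, N1-C7. The steps of its class are taken from two public data sets and computed anew: those in which the same pattern of bonds between the same elements forms, breaks and changes in order.

Take the two molecules in turn. The first, `C/[N:9]=[CH:3]\C`, is an imine. Its carbon C3 carries a methyl group and a hydrogen and is joined by a double bond to N9, and N9 carries a methyl group of its own. The second, `C[N:1](C)[C:7]#N`, is dimethylcyanamide. Its nitrogen N1 carries two methyl groups and is joined by a single bond to C7, the carbon of a cyano group. Neither molecule carries a formal charge, and neither contains a ring.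

Each molecule brings two reacting atoms: C3 and N9 from the imine, N1 and C7 from the cyanamide. The single bond N1-C7 is lost, and its two ends are shared out across the imine. N1 goes to C3 and C7 goes to N9, while C3-N9 drops to a single bond. All of these changes belong to the same step. At the saddle point N1, C3, N9 and C7 form a ring of four atoms. The triple bond of the cyano group is drawn alike on both sides of the reaction, and so are the methyl groups.

The product is `C[N:9]([C:7]#N)[C@H:3](C)[N:1](C)C`. The cyano group now stands on N9, and the dimethylamino group stands on C3, which has become a stereocentre, drawn with one configuration.

The geometries come from B3LYP-D3(BJ)/def2-SVP; the barriers, electronic energies in the gas phase, count from the separated molecules. This step's barrier is 49.5 kcal/mol at B3LYP/def2-SVP and 41.8 kcal/mol at B3LYP-D3(BJ)/def2-SVP: it moves by -7.7 kcal/mol. In its class, 106 steps computed alike, the same change comes to -6.7 kcal/mol in the median and to between -8.1 kcal/mol and -5.1 kcal/mol in eight of ten: this step lies inside that span. A next step of this class computed alike: its barrier at B3LYP/def2-SVP plus the class's median, give or take 1.6 kcal/mol, is what to expect at B3LYP-D3(BJ)/def2-SVP: it held in eight of ten or more of these steps. On this step itself 49.5 kcal/mol with the median added gives 42.8 kcal/mol, 1.0 kcal/mol from the 41.8 kcal/mol at B3LYP-D3(BJ)/def2-SVP: within that allowance; without the median added the miss is 7.7 kcal/mol; this step is one of the 106 steps counted.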